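`[OH+]=C([CH:1]=[CH2:4])/[CH:9]=[CH:2]/c1ccoc1`

The bonds to account for are C4-C2, C4-C1 and C9-C2, and the reaction as drawn places all three: `[OH+]=C([CH:1]=[CH2:4])/[CH:9]=[CH:2]/c1ccoc1>>OC1=[CH:9][C@H:2](c2ccoc2)[CH2:4][CH+:1]1`. On the left stands an open-chain cation, a protonated ketone. Its central carbon is doubly bonded to an oxygen that carries one hydrogen and the positive charge as written, and the same carbon holds two alkenyl arms. One arm is a vinyl group made of C1 and C4. The other arm is made of C9 and C2, joined by a double bond drawn trans, with a furan ring on C2. On the right stands a cation again, now a five-membered carbon ring with a hydroxy group on the carbon between C9 and C1. The positive charge is drawn on C1, and the ring's double bond is drawn between C9 and the hydroxy-bearing carbon.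

The step drawn here, read from left to right, is a Nazarov cyclisation.

Read from the labels, the step makes one new bond: C4-C2 forms and joins the ends of the two arms. C4 is joined to C2, so a ring closes through C4, C1, the hydroxy-bearing carbon, C9 and C2. C4-C1 drops to a single bond, and C9-C2 drops to a single bond. The carbon-oxygen bond is drawn double on the left and single on the right.

The groups on these atoms are few. C4 is a methylene end: it bears two hydrogens and nothing else, and it remains a methylene in the ring. C2 bears one hydrogen and the furan ring on both sides of the arrow, and in the product it is a stereocentre, drawn with one configuration. C1 and C9 each bear one hydrogen, and each stands next to the oxygen-bearing carbon. The furan ring keeps its bonds as drawn, and it is attached to C2 through its third position.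

Counted from the minimum at the reactant end of the path, the energies are electronic, at B3LYP-D3(BJ)/def2-SVP in the gas phase; how far a bond has come is measured by the share made of its change in Wiberg bond order from end to end of the path. The barrier comes to 25.6 kcal/mol, the reaction energy to +16.5 kcal/mol. The saddle point has C4-C2 at 1.95 Å (bond order 0.52). At the saddle point the forming bond has come 53% of its way; its class, 34 steps computed alike, has a median of 45%, with eight of ten from 36% to 51%: this step lies over the upper end of that span. Halved at the median of their reaction energies, -2.8 kcal/mol, these steps show a median of 38% at the saddle points of the half with the lower reaction energies and of 48% in the other half: in this class the bonds have come less far at the saddle points of the steps with the lower reaction energies; this step is of the half with the higher reaction energies. Three classes computed alike, in the order of their median reaction energies, each with that median and with the median of how far the bonds have come at its saddle points: an intramolecular Diels-Alder reaction, 166 steps: -36.3 kcal/mol, 35%; a [2+2] cycloaddition of a ketene with an alkene to a cyclobutanone, 53 steps: -28.4 kcal/mol, 41%; this step's class, 34 steps: -2.8 kcal/mol, 45%. A next step of this step's class has 9 points to allow for around the class's median: eight of ten or more of its steps keep within that; less far the lower that next step's reaction energy.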